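`C/[CH:9]=[N+:8](/C)[O-:1].N#C/[CH:3]=[CH:6]/C#N`

The question is how high the barrier of this step stands, and which choices fix the number quoted for it. C9 carries a methyl group and one hydrogen and is doubly bonded to N8, which bears a second methyl group, a formal positive charge and the formally negative oxygen O1. C3 and C6 are doubly bonded to each other, and each carries one hydrogen and one cyano group. The step as drawn is `C/[CH:9]=[N+:8](/C)[O-:1].N#C/[CH:3]=[CH:6]/C#N>>C[C@H:9]1[N:8](C)[O:1][C@@H:6](C#N)[C@@H:3]1C#N`. The step drawn here, read from left to right, is a 1,3-dipolar cycloaddition of a nitrone to an alkene. C9-C3 forms and O1-C6 forms, while C9-N8 drops to a single bond and C3-C6 drops to a single bond. The product is a five-membered ring with one nitrogen and one oxygen next to each other.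

The forecaster reasoned that the cyano group on each of C3 and C6 would strongly activate the alkene toward the nitrone, and that this activation should decide the height of the barrier in electronic energy. The forecaster expected the change of two pi bonds into two sigma bonds to make the reaction clearly downhill.

As a convention for what comes next, energies are given in electronic energy at ωB97M-V/def2-TZVP//B3LYP-D3(BJ)/def2-SVP in the gas phase and a barrier is counted from the separated molecules, unless something else is named. The calculation finds a barrier of 6.0 kcal/mol above the separated molecules, in electronic energy at ωB97M-V/def2-TZVP//B3LYP-D3(BJ)/def2-SVP in the gas phase. The blind forecast of 10.0 kcal/mol for the barrier in electronic energy above the separated molecules at ωB97M-V/def2-TZVP//B3LYP-D3(BJ)/def2-SVP in the gas phase came out 4.0 kcal/mol too high.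

Each choice below keeps the same saddle point and changes only what the number counts. The ladder of energies starts at that bare value. Its next rung is a barrier of 7.9 kcal/mol above the separated molecules, in electronic energy with zero-point energy at ωB97M-V/def2-TZVP//B3LYP-D3(BJ)/def2-SVP in the gas phase. Then comes a barrier of 7.0 kcal/mol above the separated molecules, in enthalpy at ωB97M-V/def2-TZVP//B3LYP-D3(BJ)/def2-SVP in the gas phase. The free energy of activation is the difference in Gibbs free energy between the transition state and its starting point, the quantity that fixes the rate in transition-state theory. For this step that quantity is a barrier of 20.9 kcal/mol above the separated molecules, in free energy (harmonic, 1 atm) at ωB97M-V/def2-TZVP//B3LYP-D3(BJ)/def2-SVP in the gas phase. Changing the treatment of the low modes brings a barrier of 21.1 kcal/mol above the separated molecules, in free energy (low modes after Grimme, 1 atm) at ωB97M-V/def2-TZVP//B3LYP-D3(BJ)/def2-SVP in the gas phase. Changing the standard state brings a barrier of 19.0 kcal/mol above the separated molecules, in free energy (harmonic, 1 M) at ωB97M-V/def2-TZVP//B3LYP-D3(BJ)/def2-SVP in the gas phase. Both changes at once bring a barrier of 19.2 kcal/mol above the separated molecules, in free energy (low modes after Grimme, 1 M) at ωB97M-V/def2-TZVP//B3LYP-D3(BJ)/def2-SVP in the gas phase.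

The starting point is the last choice. Every barrier so far counts from the separated molecules. The other zero is the complex that the two partners form. From that complex the climb amounts to a barrier of 13.9 kcal/mol above the complex of the two partners, in electronic energy at ωB97M-V/def2-TZVP//B3LYP-D3(BJ)/def2-SVP in the gas phase. The free-energy count from it comes to a barrier of 17.5 kcal/mol above the complex of the two partners, in free energy (harmonic, 1 atm) at ωB97M-V/def2-TZVP//B3LYP-D3(BJ)/def2-SVP in the gas phase.

The step leads on to the ring. The path shows a reaction energy of -20.7 kcal/mol between the minima at the two ends of the path, in electronic energy at ωB97M-V/def2-TZVP//B3LYP-D3(BJ)/def2-SVP in the gas phase. Its two ends also show a reaction energy of -11.6 kcal/mol between the minima at the two ends of the path, in electronic energy at B3LYP-D3(BJ)/def2-SVP in the gas phase. The two sides show a reaction energy of -30.6 kcal/mol between the separate, relaxed molecules of the two sides, in electronic energy at ωB97M-V/def2-TZVP//B3LYP-D3(BJ)/def2-SVP in the gas phase. The blind forecast of -30.0 kcal/mol for the reaction energy in electronic energy between the separate, relaxed molecules of the two sides at ωB97M-V/def2-TZVP//B3LYP-D3(BJ)/def2-SVP in the gas phase came out 0.6 kcal/mol too high, which counts as a hit.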